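We begin with the bond that forms and the bond that breaks, in this step: `[Pd+:5](<-[OH:3][B-:2](O)([c:4]1ccc(cc1)F)O)(<-[P:6](c1ccccc1)(c1ccccc1)c1ccccc1)[c:1]1cn(c2c1cccn2)C(c1cccc(C)c1)=O>>[Pd:5](<-[P:6](c1ccccc1)(c1ccccc1)c1ccccc1)([c:4]1ccc(cc1)F)(<-[OH:3][B:2](O)O)[c:1]1c2cccnc2n(c1)C(=O)c1cc(C)ccc1` C4 leaves B2 for Pd5. The drawing shows a transmetalation from boron to palladium. On the board we mark what sits on palladium, and the phosphine is triphenylphosphine, bound through P6. The structures and energies come from OrbMol v2 (a neural network potential). Pd5 also holds O3 and C1, a ring carbon of an azaindole whose ring nitrogen carries a meta-methylbenzoyl group. B2 carries O3, two further hydroxyl groups and C4 of a para-fluorophenyl ring. At the start C4 is bound to B2 and already reaches the fourth site on Pd5.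

The forecaster, with only the drawing in hand, took palladium for a formally cationic, three-coordinate centre with a loosely filled fourth site, and read Pd5, O3, B2 and C4 as a preorganised four-membered ring needing little reorganisation. It judged that the acylated azaindolyl group withdrew electron density and made Pd5 more electrophilic, while fluorine left the aryl group only slightly less nucleophilic than plain phenyl. With an electrophilic metal and an anionic tetrahedral boron both favouring the transfer, it settled on a modest barrier, the main cost being the stretching of C4-B2 as boron began to flatten and the aryl ring turned toward a perpendicular arrangement on palladium. At the saddle point it pictured C4 bridging the two atoms, already close to bonded to palladium and still stretching away from boron. It took the step to be clearly downhill, as the charge separation between palladium and boron disappeared in the gas phase and a strong metal-aryl bond appeared. It tempered that gain, however, as the neutral boric acid stayed held only weakly through O3, opposite the strongly donating C1, with perhaps a little recovery through hydrogen bonding.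

Now we write the calculated energies on the board. Gas-phase electronic energy is meant, measured from the starting minimum. We get a barrier of 12.0 kcal/mol. One initial conformer stands behind the barrier. For the barrier the forecast was 9.0 kcal/mol, 3.0 kcal/mol too low. The step ends 5.9 kcal/mol below its start, and we read a return barrier of 17.9 kcal/mol. The guess for end minus start, -20.0 kcal/mol, was 14.1 kcal/mol too low.

Next we walk along the two bonds. Pd5-C4 is 2.32 Å in the form it leaves, 2.13 Å at the saddle point and 2.03 Å in the form it reaches. On the forming bond at the transition state the forecaster said 2.17 Å, which is 0.04 Å too long. C4-B2 goes from 1.65 Å in the form it leaves to 2.01 Å in the transition structure. For the breaking bond at the saddle point the guess stood at 1.83 Å, 0.18 Å too short. The potential aims to copy ωB97M-V in def2-TZVPD. We sketch the arrangement around the metal. At the saddle point C4 stands opposite P6, and O3 opposite C1. In the form it leaves the angle Pd5-C4-B2 is 86°, at the saddle point 77°. B2-O3 stands at 1.48 Å at the saddle point, against 1.56 Å in the form it leaves and 1.40 Å in the form it reaches. Pd5-O3 is 2.12 Å in the form it leaves and 2.15 Å at the saddle point, and Pd5-P6 stands at 2.30 Å at the saddle point, against 2.25 Å in the form it leaves and 2.37 Å in the form it reaches. Pd5-C1 is 1.97 Å at all three points. We end by marking the edges of this picture on the board. Just this step of the cycle was computed.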